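I start from the drawn reaction: `c1(cc(O)c(F)cc1)C(Nc1ccc(cc1NC([c:3]1[cH:1][c:7]([c:4](c[cH:6]1)F)[O:5][CH2:11][CH:12]=[CH2:8])=O)Cl)=O>>c1(F)ccc(cc1O)C(=O)Nc1ccc(cc1NC([C:3]1[C@@H:1]([C:7]([C:4](F)=C[CH:6]=1)=[O:5])[CH2:8][CH:12]=[CH2:11])=O)Cl`. The forecaster pictured one concerted shift of the allyl group over the ring. What happens here is a Claisen rearrangement of an allyl aryl ether.

I read the drawing next and commit to it. The reactant has a six-carbon ring. C7 bears O5, C4 bears fluorine and C3 bears an amide carbonyl. C1 sits between C7 and C3 and carries hydrogen. O5 carries the allyl group through C11. In the product C1 carries both hydrogen and the allyl group, now through C8. So C8-C1 forms and C11-O5 breaks. O5-C7 turns into a double bond. C12-C11 becomes a double bond. C8-C12 becomes a single bond. That fixes the atoms, and I move on to the cost.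

The forecaster reasoned that the main cost would be the loss of the benzene ring. It expected a barrier near that of the parent allyl aryl ether. The forecaster argued that the gas phase would offer no stabilisation of a polarised transition state. The forecaster thought that the fluorine on C4 would withdraw electrons inductively and ease the breaking of C11-O5. It expected the amide carbonyl on C3 to lower the barrier slightly. The forecaster judged the remote anilide and hydroxyfluorobenzoyl portions to be spectators. The forecaster concluded with a single figure for the barrier.

Then the geometry. The forecaster expected a loose and dissociative transition state. It reasoned that bond breaking would be further along than bond making. It expected C11-O5 to be clearly stretched and C8-C1 to be somewhat longer than that.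

Now I want the real numbers. Behind both energies and geometries stands the neural network potential OrbMol v2. The scale is gas-phase electronic energy, from the path's first minimum.

How high is the climb? The calculation finds a 35.1 kcal/mol barrier. The blind forecast of 36.0 kcal/mol for the barrier lay 0.9 kcal/mol too high. Next comes a 9.1 kcal/mol reaction energy, between the path's two minima. The barrier rests on a single initial conformer.

I turn to the bonds. The bond orders are of Wiberg's kind, from GFN2-xTB. For the two bonds that form and break, the saddle point shows C8-C1 with a bond order of 0.36 in the transition structure and C11-O5 with a bond order of 0.31. Inside the ring I read C7-C1 with a bond order of 1.20, C1-C3 with a bond order of 1.22 and C7-C4 with a bond order of 1.14. In the allyl unit I read C12-C11 with a bond order of 1.50 and C8-C12 with a bond order of 1.44. At the carbonyl and on the far side of C3 I read O5-C7 with a bond order of 1.46 and C3-C6 with a bond order of 1.53.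

Lengths remain, and I take the breaking bond now. The reactant has a C11-O5 distance of 1.44 Å at the start of the path. The saddle point has C11-O5 of length 2.08 Å in the transition structure. The forecast of 2.18 Å for C11-O5 proved 0.10 Å too long.

The new bond is the last item. The product has C8-C1 at 1.57 Å at the product end. The saddle point has a C8-C1 length of 2.13 Å in the transition structure. The forecast of 2.31 Å for C8-C1 ended up 0.18 Å too long. The potential aims to copy ωB97M-V with def2-TZVPD. A fit to DFT on similar steps lowered the energy of the saddle point by three tenths of a kcal/mol.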